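Two bonds have to be made in `c1ccc([C:7]#[N+:4][S-:2])cc1.C[Si](C)(C)[C:8]#[CH:3]>>C[Si](C)(C)[c:8]1[s:2][n:4][c:7](-c2ccccc2)[cH:3]1`: C7-C3 and S2-C8, and the drawing marks none that has to be broken. On the left, C7 carries the phenyl ring and is triple-bonded to N4, which is bonded in turn to S2. N4 bears the formal positive charge and S2 the formal negative one. In the partner, C8 carries the trimethylsilyl group and C3 carries the hydrogen. Joining C7 to C3 and S2 to C8 therefore closes a five-membered ring of S2, N4, C7, C3 and C8, with the silyl group on C8 beside sulfur and the phenyl ring on C7 beside nitrogen. C7-N4 and C3-C8, triple bonds as drawn, become bonds of that ring. As drawn, from left to right, this step is a 1,3-dipolar cycloaddition of a nitrile sulfide to an alkyne. The saddle point of this step and the minima on both sides were optimised at B3LYP-D3(BJ)/def2-SVP, and each further level is a single point on those geometries. Three questions are open. How high is the barrier to making C7-C3 and S2-C8? How large is the reaction energy of closing the ring? And by how much do these numbers differ from level to level? The setting, unless another is named: electronic energy, B3LYP-D3(BJ)/def2-SVP, the gas phase, with a barrier measured from the separated molecules. The calculation yields a 3.5 kcal/mol barrier at B3LYP-D3(BJ)/def2-SVP in the gas phase, in electronic energy, above the separated molecules. For the whole step it comes to a reaction energy of -77.3 kcal/mol at B3LYP-D3(BJ)/def2-SVP in the gas phase, in electronic energy, between the separate, relaxed molecules of the two sides. The first single point exchanges the basis set alone. The barrier is then a 4.2 kcal/mol barrier at B3LYP-D3(BJ)/6-31G(d)//B3LYP-D3(BJ)/def2-SVP in the gas phase, in electronic energy, above the separated molecules. The ring closure comes out with a reaction energy of -76.7 kcal/mol at B3LYP-D3(BJ)/6-31G(d)//B3LYP-D3(BJ)/def2-SVP in the gas phase, in electronic energy, between the separate, relaxed molecules of the two sides. Set against B3LYP-D3(BJ)/def2-SVP, B3LYP-D3(BJ)/6-31G(d)//B3LYP-D3(BJ)/def2-SVP moves the barrier, counted from the separated molecules, by 0.7 kcal/mol: the two values count as about the same; both barriers are in electronic energy in the gas phase. Another functional comes next, paired with that same basis set. The step now has an 8.8 kcal/mol barrier at M06-2X/6-31G(d)//B3LYP-D3(BJ)/def2-SVP in the gas phase, in electronic energy, above the separated molecules. Its balance between the two sides is a reaction energy of -78.3 kcal/mol at M06-2X/6-31G(d)//B3LYP-D3(BJ)/def2-SVP in the gas phase, in electronic energy, between the separate, relaxed molecules of the two sides. Set against B3LYP-D3(BJ)/def2-SVP, M06-2X/6-31G(d)//B3LYP-D3(BJ)/def2-SVP raises the barrier, counted from the separated molecules, by 5.3 kcal/mol; both barriers are in electronic energy in the gas phase. The basis set is then exchanged again, and the functional stays. This pairing gives a 9.8 kcal/mol barrier at M06-2X/6-311+G(d,p)//B3LYP-D3(BJ)/def2-SVP in the gas phase, in electronic energy, above the separated molecules. For the ring closure the calculation has a reaction energy of -75.0 kcal/mol at M06-2X/6-311+G(d,p)//B3LYP-D3(BJ)/def2-SVP in the gas phase, in electronic energy, between the separate, relaxed molecules of the two sides. Set against B3LYP-D3(BJ)/def2-SVP, M06-2X/6-311+G(d,p)//B3LYP-D3(BJ)/def2-SVP raises the barrier, counted from the separated molecules, by 6.3 kcal/mol; both barriers are in electronic energy in the gas phase. The last level in the series differs from the others in both functional and basis set. There the step shows an 11.1 kcal/mol barrier at ωB97X-D/def2-TZVP//B3LYP-D3(BJ)/def2-SVP in the gas phase, in electronic energy, above the separated molecules. The ring closure comes to a reaction energy of -80.3 kcal/mol at ωB97X-D/def2-TZVP//B3LYP-D3(BJ)/def2-SVP in the gas phase, in electronic energy, between the separate, relaxed molecules of the two sides. Set against B3LYP-D3(BJ)/def2-SVP, ωB97X-D/def2-TZVP//B3LYP-D3(BJ)/def2-SVP raises the barrier, counted from the separated molecules, by 7.6 kcal/mol; both barriers are in electronic energy in the gas phase.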